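`[H]/N=[C:8](/[NH2:6])[C:4](C)(N)[C:9]#N`

Four atoms, C4, C8, N6 and C9, make up the ring of the reacting atoms at the saddle point of `[H]/N=[C:8](/[NH2:6])[C:4](C)(N)[C:9]#N>>C[C:4](N)=[C:8]=N.N#[C:9][NH2:6]`. What can be read from the structures alone? On the left, C4 carries a methyl group, an amino group, the cyano group that contains C9, and C8. C8 carries the amino group that contains N6, and a nitrogen joined to it by a double bond. On the right, N6 stands on C9 in the product `N#[C:9][NH2:6]`. So N6-C9 forms, C4-C9 breaks and C8-N6 breaks, while C4-C8 rises to a double bond. One bond forms and two break in this step.

A barrier is always a barrier at some level, and a sceptic asks which. The saddle point and the minima on both sides were optimised at B3LYP-D3(BJ)/def2-SVP, and each other level here is a single point on those geometries. How far does the barrier differ at B3LYP/def2-SVP? How far at M06-2X/def2-TZVP, and how far at ωB97M-V/def2-TZVP? How high is it at each of them? And how far apart lie the two ends of the path?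

One convention has to be fixed ahead of any number: barriers are counted from the minimum at the reactant end of the path; unless something else is named they are given in electronic energy, in the gas phase, at B3LYP-D3(BJ)/def2-SVP.

Each shift needs a reference, and the reference here is the geometry's own level. Start with the level on the same basis set. Going from B3LYP-D3(BJ)/def2-SVP to B3LYP/def2-SVP//B3LYP-D3(BJ)/def2-SVP, in electronic energy in the gas phase, moves the barrier, counted from the minimum at the reactant end of the path, by 0.0 kcal/mol, which counts as about the same. The next level brings another functional and another basis set. Going from B3LYP-D3(BJ)/def2-SVP to M06-2X/def2-TZVP//B3LYP-D3(BJ)/def2-SVP, in electronic energy in the gas phase, raises the barrier, counted from the minimum at the reactant end of the path, by 3.8 kcal/mol. The remaining level keeps that basis set and brings a further functional. Going from B3LYP-D3(BJ)/def2-SVP to ωB97M-V/def2-TZVP//B3LYP-D3(BJ)/def2-SVP, in electronic energy in the gas phase, raises the barrier, counted from the minimum at the reactant end of the path, by 4.5 kcal/mol.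

Shifts are differences, and the heights themselves are still to be named. In the calculation, on the geometries optimised at B3LYP-D3(BJ)/def2-SVP, the saddle point's and those of the minima on both sides, the barrier in electronic energy above the minimum at the reactant end of the path in the gas phase comes to 83.5 kcal/mol at B3LYP-D3(BJ)/def2-SVP, 83.4 kcal/mol at B3LYP/def2-SVP, 87.2 kcal/mol at M06-2X/def2-TZVP and 87.9 kcal/mol at ωB97M-V/def2-TZVP.

The two ends of the path remain to be asked about, level by level. The calculation gives a reaction energy in electronic energy between the minima at the two ends of the path at B3LYP-D3(BJ)/def2-SVP in the gas phase that comes to 32.2 kcal/mol. Next stands a reaction energy in electronic energy between the minima at the two ends of the path at B3LYP/def2-SVP//B3LYP-D3(BJ)/def2-SVP in the gas phase that comes to 29.2 kcal/mol. Then comes a reaction energy in electronic energy between the minima at the two ends of the path at M06-2X/def2-TZVP//B3LYP-D3(BJ)/def2-SVP in the gas phase that comes to 34.3 kcal/mol. The remaining entry is a reaction energy in electronic energy between the minima at the two ends of the path at ωB97M-V/def2-TZVP//B3LYP-D3(BJ)/def2-SVP in the gas phase that comes to 35.9 kcal/mol.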